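Which ways can these two molecules join into a ring, and how high is the barrier on each way?

Start with the ring of five reacting atoms. Three of them come from `C1CC1[N+:1](=[CH2:3])[O-:8]`: C3, a methylene end, then N1, which carries the cyclopropyl group and the positive charge as drawn, then O8, which carries the negative charge as drawn. The other two come from `C/[CH:5]=[N:2]/C`: C5 and N2, joined by a double bond, each bearing a methyl group. C3 and O8 each take a new bond, and the new partners are C5 and N2. That leaves two ways round, and each way round comes in two shapes, which makes four paths.

Path 2 has the exo shape and bonds C3 to C5 and O8 to N2: `C1CC1[N+:1](=[CH2:3])[O-:8].C/[CH:5]=[N:2]/C>>C[C@H:5]1[CH2:3][N:1](C2CC2)[O:8][N:2]1C`. For path 2 and for path 1 alike: this way round is one of two ways in which these two partners could add; calculation alone does not settle which way such partners take in an experiment. Path 3 pairs the atoms the other way and has the endo shape, bonding C3 to N2 and O8 to C5: `C1CC1[N+:1](=[CH2:3])[O-:8].C/[CH:5]=[N:2]/C>>C[C@H:5]1[O:8][N:1](C2CC2)[CH2:3][N:2]1C`. Path 1 makes the bonds of path 2 with the endo shape, and its product is `C[C@@H:5]1[CH2:3][N:1](C2CC2)[O:8][N:2]1C`. Path 4 makes the bonds of path 3 with the exo shape, and its product is `C[C@@H:5]1[O:8][N:1](C2CC2)[CH2:3][N:2]1C`. For each way round, the products drawn for the endo and exo shapes are mirror images, but the hand drawn is arbitrary: each path gives both enantiomers. In the rings of paths 2 and 1, O8 stands between N1 and N2; in the rings of paths 3 and 4, O8 stands between N1 and C5. On all four paths, the drawn double bonds C3-N1 and C5-N2 each drop to a single bond.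

Three questions stand open. How far has each new bond come at each transition state? How high is each barrier? And what goes with the barrier across the four paths?

Bond orders are Wiberg bond orders in the IAO basis and charges are IAO charges, at B3LYP-D3(BJ)/def2-SVP.

Take path 2. There C3-C5 has made 59% of its change in bond order at the transition state of path 2, and O8-N2 has made 36% of its change in bond order. Comparing the two bonds, C3-C5 is further along than O8-N2 at the transition state of path 2, and the transition state of path 2 is central.

Now path 3, with the other pairing. At its saddle point, C3-N2 has made 43% of its change in bond order at the transition state of path 3, and O8-C5 has made 45% of its change in bond order. Set side by side, O8-C5 and C3-N2 are about equally far along at the transition state of path 3, and the transition state of path 3 is central.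

Path 1 returns to the pairing of path 2, with the endo shape. Here C3-C5 has made 59% of its change in bond order at the transition state of path 1, and O8-N2 has made 36% of its change in bond order. At the transition state of path 1, C3-C5 is further along than O8-N2, and the transition state of path 1 is central.

Path 4 has the pairing of path 3, with the exo shape. In this structure C3-N2 has made 47% of its change in bond order at the transition state of path 4, and O8-C5 has made 32% of its change in bond order. For this path, the transition state of path 4 is early.

Now the heights. What follows is electronic energy at ωB97M-V/def2-TZVP on geometries from B3LYP-D3(BJ)/def2-SVP in the gas phase wherever nothing else is named, with each barrier counted from the separated molecules. Setting the four paths side by side, in rising order of the barrier in electronic energy above the separated molecules at ωB97M-V/def2-TZVP//B3LYP-D3(BJ)/def2-SVP in the gas phase: path 4, 11.1 kcal/mol; path 3, 18.2 kcal/mol; path 1, 23.4 kcal/mol; path 2, 30.3 kcal/mol.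

Paths 4 and 3 share their new bonds and differ in shape. For that pair, path 4 is favoured over path 3, of the paths computed. The barrier in electronic energy above the separated molecules at ωB97M-V/def2-TZVP//B3LYP-D3(BJ)/def2-SVP in the gas phase of path 3 lies 7.1 kcal/mol above that of path 4. Paths 4 and 2 share the exo shape and differ in their new bonds: the barrier in electronic energy above the separated molecules at ωB97M-V/def2-TZVP//B3LYP-D3(BJ)/def2-SVP in the gas phase of path 4 lies 19.2 kcal/mol below that of path 2.

Now the two kinds of ring. In rising order of the reaction energy in electronic energy between the separate, relaxed molecules of the two sides at ωB97M-V/def2-TZVP//B3LYP-D3(BJ)/def2-SVP in the gas phase: path 3, -24.7 kcal/mol, and path 4, -24.7 kcal/mol, about the same; path 1, -0.5 kcal/mol, and path 2, -0.5 kcal/mol, about the same.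

Does the reaction energy go along with the barrier here?

Among the four paths, in every pair that differs in both, the lower barrier in electronic energy above the separated molecules at ωB97M-V/def2-TZVP//B3LYP-D3(BJ)/def2-SVP in the gas phase goes with the lower reaction energy between the separate, relaxed molecules of the two sides; in two further pairs the barrier differs though the reaction energy does not.

Now the charges at the transition state, beginning with C3. In rising order of the charge on C3 at the transition state: path 2, -0.19 e, and path 1, -0.18 e, about the same; path 3, -0.12 e, and path 4, -0.10 e, about the same. The other atom of the dipole that takes a new bond is O8, and for it, in rising order of the charge on O8 at the transition state: path 4, -0.51 e; path 3, -0.44 e; path 1, -0.39 e, and path 2, -0.37 e, about the same.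

Does the charge on O8 at the transition state go along with the barrier?

Among the four paths, in every pair that differs in both, the lower barrier in electronic energy above the separated molecules at ωB97M-V/def2-TZVP//B3LYP-D3(BJ)/def2-SVP in the gas phase goes with the more negative charge on O8 at the transition state; in one further pair the barrier differs though that charge does not.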